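The forecaster could see the structures, the bonds that change, the level and the medium, and the numbers of the calculation stayed hidden from it. The step as drawn is `C/[N:3]=[N+:8](\C)[N-:5]C(=O)C(F)(F)F.COC[C:9]#[CH:4]>>COC[C:9]1=[CH:4][N:5](C(=O)C(F)(F)F)[N:8](C)[N:3]1C`. The step drawn here, read from left to right, is a 1,3-dipolar cycloaddition of an azimine to an alkyne. Partner A is `C/[N:3]=[N+:8](\C)[N-:5]C(=O)C(F)(F)F`, which bears N3, N5 and N8, and partner B is `[CH:4]#[C:9]COC`, which bears C4 and C9.

What stands in the drawing? N3 carries a methyl group, N8 carries a methyl group and sits between N3 and N5, and N5 carries the trifluoroacetyl group. C9 carries the methoxymethyl group, and C4 is the terminal carbon of the alkyne. N3-C9 forms, N5-C4 forms, and the product is a ring of five atoms.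

How hard should the step be? The forecaster reasoned that the acyl group would lower the HOMO of partner A and raise the barrier. The forecaster thought that the alkyne of partner B would be a poor reactant without an activating group. From these two points the forecaster argued its way to a figure for the barrier.

How should the two new bonds compare at the saddle point? The forecaster reasoned that the trifluoroacetyl group would make N5 the less nucleophilic end and N3 the more electron-rich one. Even so, the forecaster expected N3-C9 to lag behind N5-C4. The forecaster reasoned that the terminal carbon C4 would be open to approach and that negative charge developing on the alkyne would be better placed at C9. The bond at C4 should be the shorter one at the saddle point, and the bond at C9 should be the longer one.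

What would those lengths say about the position of the saddle point? The forecaster concluded from them that the transition state would be central.

Now the first question for the calculation: how long are the new bonds at the saddle point? The optimised structure has N3-C9 at 2.16 Å at the transition state. The forecast of 2.32 Å for N3-C9 was 0.16 Å too long. At the other new bond it has N5-C4 at 2.12 Å. The forecast of 2.18 Å for N5-C4 was 0.06 Å too long, which counts as a hit. The path ends with N3-C9 at 1.40 Å at the product end of the path and N5-C4 at 1.43 Å.

Next comes the look of the transition state. The charges are IAO charges and the bond orders are of Wiberg's kind, in the IAO basis, at B3LYP-D3(BJ)/def2-SVP. How far have the bonds come? The computed structure carries N3-C9 with a bond order of 0.34 at the transition state and N5-C4 with a bond order of 0.32. Among the other bonds of the reacting atoms it carries N3-N8 with a bond order of 1.35, C9-C4 with a bond order of 2.46 and N8-N5 with a bond order of 1.22. The two forming bonds have made 31% of their change in bond order on average. The blind forecast that the transition state would be central does not hold: the transition state is early. N5-C4 and N3-C9 are about equally far along at the transition state, and the path has a single stage.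

Which pair of frontier orbitals stands closer in energy? The gap from the HOMO of partner A to the LUMO of partner B at B3LYP-D3(BJ)/def2-SVP, 7.6 eV, is larger than the gap from the HOMO of partner B to the LUMO of partner A at B3LYP-D3(BJ)/def2-SVP, 5.0 eV.

That leaves the energies, and their convention comes first: the level is ωB97M-V/def2-TZVP//B3LYP-D3(BJ)/def2-SVP in the gas phase and the energies are given in electronic energy, unless something else is named; a barrier is counted from the separated molecules. The drawn step comes with a reaction energy in electronic energy between the separate, relaxed molecules of the two sides at ωB97M-V/def2-TZVP//B3LYP-D3(BJ)/def2-SVP in the gas phase that comes to -64.2 kcal/mol.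

What makes up the climb to the saddle point? The 11.7 kcal/mol of electronic energy to distort partner A, the 10.3 kcal/mol of electronic energy to distort partner B and the electronic interaction energy of -17.7 kcal/mol between them add up to the barrier of 4.3 kcal/mol in electronic energy above the separated molecules at B3LYP-D3(BJ)/def2-SVP in the gas phase. Between the two partners, the electronic distortion energy of partner B at B3LYP-D3(BJ)/def2-SVP in the gas phase, 10.3 kcal/mol, is smaller than that of partner A, 11.7 kcal/mol.

What does a surrounding medium do to that climb? Going from the gas phase to the SMD (solvation model based on density) continuum model of acetonitrile at B3LYP-D3(BJ)/def2-SVP, in electronic energy, raises the barrier, counted from the separated molecules, by 5.7 kcal/mol. For the second medium, going from the gas phase to the SMD (solvation model based on density) continuum model of toluene at B3LYP-D3(BJ)/def2-SVP, in electronic energy, raises the barrier, counted from the separated molecules, by 1.8 kcal/mol.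

How high is the barrier, then, across the methods? With the saddle point and the minima on both sides kept as optimised at B3LYP-D3(BJ)/def2-SVP, the barrier in electronic energy above the separated molecules in the gas phase comes to 4.3 kcal/mol at B3LYP-D3(BJ)/def2-SVP, 9.4 kcal/mol at PBE0-D3(BJ)/def2-TZVP, 7.4 kcal/mol at ωB97X-D/def2-SVP, 13.6 kcal/mol at ωB97X-D/def2-TZVP and 11.1 kcal/mol at ωB97M-V/def2-TZVP. The blind forecast of 22.0 kcal/mol for the barrier in electronic energy above the separated molecules at ωB97M-V/def2-TZVP//B3LYP-D3(BJ)/def2-SVP in the gas phase was 10.9 kcal/mol too high.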